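Which bonds have to be made and broken in `C[C:7](=[CH2:8])[C:5](c1ccc(Br)cc1)=[N+:3]=[N-:6]>>C[C:7]1=[C:5](c2ccc(Br)cc2)[N:3]=[N:6][CH2:8]1`, and how high is the barrier of this step?

The step drawn here, read from left to right, is a 1,5-electrocyclisation of a vinyldiazo compound to a 3H-pyrazole.

C8-N6 is the one bond that has to be made, and none is drawn as broken outright. In the same step, C8-C7 and C5-N3 drop to single bonds and C7-C5 rises to a double bond. The reactant is an open chain of five heavy atoms: C8, C7, C5, N3 and N6. C8 is a terminal methylene, doubly bonded to C7, and C7 bears a methyl group. C5 bears a para-bromophenyl ring and carries the diazo unit, with the formal positive charge on N3 and the formal negative charge on the terminal N6. The new bond closes a five-membered ring through C5, N3, N6, C8 and C7. The formal charges on N3 and N6 are gone, and C8 now bears N6 beside its two hydrogens.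

Barriers from the reactant at its lowest located minimum, in electronic energy, in the gas phase, on geometries optimised at B3LYP-D3(BJ)/def2-SVP.

The barrier of this step: 24.1 kcal/mol at B3LYP/def2-SVP; 23.8 kcal/mol at B3LYP-D3(BJ)/def2-SVP; the move, -0.3 kcal/mol.

In its class the 99 steps computed alike have a median move of -0.3 kcal/mol; eight of ten are found in the span from -0.7 kcal/mol to 0.0 kcal/mol: this step lies inside that span.

A small median move, -0.3 kcal/mol: the allowance is what to mind; on a next step computed alike the B3LYP/def2-SVP barrier and the class's median together estimate the barrier that B3LYP-D3(BJ)/def2-SVP would give, allowance 0.4 kcal/mol: for eight of ten or more of the counted steps the allowance was enough.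

This step's own barriers, 24.1 kcal/mol at B3LYP/def2-SVP and 23.8 kcal/mol at B3LYP-D3(BJ)/def2-SVP, differ by 0.3 kcal/mol; after the median is added the sum, 23.8 kcal/mol, stands 0.0 kcal/mol away, within the allowance.

This step belongs to the 99 steps counted.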